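`COC(=O)[C@@H]1C[C@@H:7]2[CH:4]=[N:9][C@@:1]1(C)[N:3]=[N:2]2`

The bonds to look at are C1-N3 and N2-C7, labelled in the reaction `COC(=O)[C@@H]1C[C@@H:7]2[CH:4]=[N:9][C@@:1]1(C)[N:3]=[N:2]2>>COC(=O)[C@@H]1C[CH:7]=[CH:4][N:9]=[C:1]1C.[N:2]#[N:3]`. The step drawn here, read from left to right, is a retro-Diels-Alder loss of dinitrogen from the bicyclic adduct of an azine and an alkene. C1-N3 and N2-C7 break, and no bond forms between atoms that were apart. The reactant `COC(=O)[C@@H]1C[C@@H:7]2[CH:4]=[N:9][C@@:1]1(C)[N:3]=[N:2]2` is a bicycle with two bridgehead carbons, C1 and C7, joined by three links of two atoms each. One link is the pair N3 and N2, joined by a double bond, with N3 on C1 and N2 on C7. A second is the pair N9 and C4, also joined by a double bond, with N9 on C1 and C4 on C7. The third is the carbon bearing the ester group, attached to C1, and a methylene carbon, attached to C7. C1 also carries a methyl group, while C7 and C4 carry one hydrogen each. The products are dinitrogen, `[N:2]#[N:3]`, and `COC(=O)[C@@H]1C[CH:7]=[CH:4][N:9]=[C:1]1C`, a single six-membered ring with one nitrogen atom. N3 and N2 leave as dinitrogen, their bond now drawn triple. In the ring, C1-N9 rises to a double bond, C4-N9 drops to a single bond and C7-C4 rises to a double bond. No atom on either side carries a formal charge. All energies are electronic energies in the gas phase; one set of geometries, optimised at B3LYP-D3(BJ)/def2-SVP, serves both levels; a reaction energy is the difference between the separate, relaxed molecules of the two sides. For this step the calculation gives a reaction energy of -31.6 kcal/mol at B3LYP-D3(BJ)/def2-SVP and of -34.6 kcal/mol at ωB97M-V/def2-TZVP; that is a shift of -3.0 kcal/mol. In this class, with 538 steps counted, shifts run from -3.6 kcal/mol to -2.4 kcal/mol in eight cases of ten, with a median of -3.1 kcal/mol; this step is among those counted and lies inside that span. On a further step of the class, its reaction energy at B3LYP-D3(BJ)/def2-SVP less 3.1 kcal/mol stands for the one at ωB97M-V/def2-TZVP, usually to within 0.7 kcal/mol, that span's farthest reach from its median; that margin is on the change of level alone. This step by the rule: -31.6 kcal/mol less 3.1 kcal/mol comes to -34.7 kcal/mol, where ωB97M-V/def2-TZVP gives -34.6 kcal/mol; the two values lie 0.1 kcal/mol apart, inside the margin.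

How often such an estimate holds was counted on some computed cases of the class; for further cases it may hold less often.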